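Student: how high is the barrier for squeezing this five-membered ring down to a three-membered one, and what does the transition state look like?

Let us begin where somebody with only the drawings would begin. The forecaster thought at once of a ring contraction that would pay for everything and receive next to nothing. The starting ring is `C[c:2]1[nH][c:1](=O)[n:5](C)[cH:4]1` and what comes out of the step is `C[C:2]1(/[CH:4]=[N:5]/C)N[C:1]1=O`. Read the labels with me. C1 is the carbonyl carbon, held between the ring nitrogen that bears a hydrogen and the methylated nitrogen N5. C2 is the ring carbon with the methyl group, and C4 is the ring carbon that carries a hydrogen and sits between C2 and N5. In the step N5-C1 breaks. C1-C2 forms, and this closes a ring of three atoms made of C1, C2 and the nitrogen that bears the hydrogen. N5-C4 rises to a double bond and C2-C4 drops to a single bond, so N5 and C4 end up outside the small ring as an imine arm on C2. The reacting atoms C1, C2, C4 and N5 form a ring of four atoms at the transition state.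

Now the reasoning from the drawings alone. The forecaster reasoned that the delocalised bonding of the five-membered ring would be destroyed and that the amide-type bonding between C1 and N5 would go with it. It reasoned that the new carbon-nitrogen double bond would be the only real compensation. The forecaster argued that these costs would all fall due in the same step, and it expected an acyl shift with no charged driving force to be costly in itself. The product should therefore lie high above the reactant, in the forecaster's view, and the transition state was expected to look like that product. For the geometry, the forecaster pictured C1 roughly midway between N5 and C2, with the new bond expected to be substantially made and the old one expected to be stretched past its amide length. Both partial bonds should be long, the forecaster thought, because C1 would have to bridge two atoms that stood in a one-three relation in the original ring.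

Now the geometry from the calculation. It starts from N5-C1 at 1.39 Å at the reactant end of the path and finds C1-C2 at 2.04 Å and N5-C1 at 2.27 Å at the transition state. The forming bond ends as C1-C2 at 1.49 Å at the product end of the path.

To say how far each bond has come we need a convention: by bond order is meant the Wiberg bond order in the IAO basis, by charge the IAO charge, at B3LYP-D3(BJ)/def2-SVP. On that scale the calculation gives C1-C2 with a bond order of 0.24 at the transition state and N5-C1 with a bond order of 0.22. In terms of progress, N5-C1 has covered 82% of the way to its product bond order, while C1-C2 has covered 25% of the way to its product bond order. As for the sequence, along the path N5-C1 changes before C1-C2, and the path runs in one stage. For the pair, on average the two forming and breaking bonds stand at 54% of their change in bond order at the transition state.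

Your question about height needs a convention as well: unless something else is named, an energy here is an electronic energy at M06-2X/def2-TZVP on geometries from B3LYP-D3(BJ)/def2-SVP in the gas phase, and a barrier is counted from the minimum at the reactant end of the path. The calculation gives a 90.4 kcal/mol barrier in electronic energy above the minimum at the reactant end of the path at M06-2X/def2-TZVP//B3LYP-D3(BJ)/def2-SVP in the gas phase. For the whole step it gives a reaction energy of 55.7 kcal/mol in electronic energy between the minima at the two ends of the path at M06-2X/def2-TZVP//B3LYP-D3(BJ)/def2-SVP in the gas phase.

Now we can go through the guesses one at a time. On the forming bond, the blind forecast of 1.82 Å for C1-C2 at the transition state came out 0.22 Å too short. On the breaking bond, the forecast of 2.02 Å for N5-C1 came out 0.25 Å too short. On the place of the saddle point along the path, the blind forecast that the transition state would be late does not hold: the transition state is central. On the height, the blind forecast of 72.0 kcal/mol for the barrier in electronic energy above the minimum at the reactant end of the path at M06-2X/def2-TZVP//B3LYP-D3(BJ)/def2-SVP in the gas phase came out 18.4 kcal/mol too low.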